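Bonds to account for, by label, in `C[C:7](Cl)=[C:1]=O.COC(=O)OC[CH:3]=[O:9]>>COC(=O)OC[C@@H:3]1[C@:7](C)(Cl)[C:1](=O)[O:9]1`. C7-C3 forms and C1-O9 forms. C7-C1 drops to a single bond and C3-O9 drops to a single bond. Every atom of both molecules ends up in the one product, `COC(=O)OC[C@H]1OC(=O)[C@@]1(C)Cl`.

The step drawn here, read from left to right, is a [2+2] cycloaddition of a ketene with a carbonyl compound to a beta-lactone.

The ketene is `C[C:7](Cl)=[C:1]=O`. Its chain runs from C7 through C1 to the ketene oxygen, with a double bond on each side of C1. C1 carries only C7 and that oxygen. C7 carries a methyl group and a chlorine atom, so this end of the ketene is disubstituted and neither C7 nor C1 bears a hydrogen.

The partner is the aldehyde `COC(=O)OC[CH:3]=[O:9]`. C3 is the aldehyde carbon: it is double-bonded to O9 and carries one hydrogen and a methylene group. That methylene group is bonded to an oxygen of a methyl carbonate group, so C3 has an oxygen substituent one carbon away. O9 carries no substituent in the aldehyde. The carbonate group has no bond on the list of changes: it is drawn the same on both sides of the arrow.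

Now the pairing, read off the labels. The ketene's C7 meets the aldehyde carbon C3, and the ketene's C1 meets the aldehyde oxygen O9. One new bond joins carbon to carbon, the other joins carbon to oxygen.

In the drawn product, C3, C7, C1 and O9 make up a four-membered ring. C1 is a carbonyl carbon there: it keeps the ketene oxygen as a double bond outside the ring and is singly bonded to O9 inside it, which gives the lactone linkage. C7 now has four neighbours: the methyl group, the chlorine atom, C1 and C3. C3 also has four: the hydrogen, the methylene group with its carbonate, O9 and C7. So methyl and chlorine stand on the ring carbon next to the carbonyl carbon, and the carbonate arm stands on the ring carbon next to O9. C3 and C7 are both stereocentres, and the product is drawn with one defined configuration at each.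

How far a bond has come means the share that it has made of its change in Wiberg bond order between the path's two ends; energies are electronic, at B3LYP-D3(BJ)/def2-SVP, in the gas phase, counted from the complex of the two partners. This step's barrier is 24.9 kcal/mol and its reaction energy -33.3 kcal/mol. The saddle point has C7-C3 at 2.62 Å (bond order 0.24) and C1-O9 at 1.60 Å (bond order 0.61). At the saddle point the two forming bonds have come 41% of their way on the mean; its class, 342 steps computed alike, has a median of 34%, with eight of ten from 29% to 41%: this step lies at the upper edge of that span, within a point of its end. Halved at the median of their reaction energies, -30.7 kcal/mol, these steps show a median of 32% at the saddle points of the more downhill half and of 36% in the other half: 4 points apart, the more downhill half the less far along, but step by step the tie is weak (a correlation of +0.33 between reaction energy and progress; under +0.50): in this class the two halves do not part clearly; this step is of the more downhill half. From class to class: of the 87 classes computed alike, the third whose median reaction energies are the most downhill (-107.9 kcal/mol to -31.5 kcal/mol) has its classes' saddle points at a median of 27%, the middle third 39%, the third at the uphill end (-9.5 kcal/mol to +39.7 kcal/mol) 51%; this step's class, at -30.7 kcal/mol, is of the middle third; for related steps textbooks know this direction, the more downhill the earlier the saddle point, as the Hammond postulate. A next step of this step's class has 7 points to allow for around the class's median: eight of ten or more of its steps keep within that.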